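Study notes, one group swapped. Start with the drawing. The alkene `COC[CH:4]=[CH2:6]` carries a methoxymethyl group on C4, and C6 next to it is a plain methylene end. The partner `N#Cc1cccc([C:10](=[O:5])[O:9][OH:2])c1` holds the peroxy chain O2-O9 on C10, with a cyano group elsewhere on its ring.

The step as drawn: `COC[CH:4]=[CH2:6].N#Cc1cccc([C:10](=[O:5])[O:9][OH:2])c1>>COC[C@@H:4]1[CH2:6][O:2]1.N#Cc1cccc([C:10]([OH:5])=[O:9])c1`. C6-O2 and C4-O2 form, O2-O9 breaks, and H2 leaves O2 for O5, so O2-H2 breaks and H2-O5 forms. C6-C4 drops to a single bond, O9-C10 rises to a double bond and C10-O5 drops to a single bond. The product `COC[C@@H]1CO1` has a three-membered ring of two carbons and one oxygen.

The other member puts hydrogen in place of the methoxymethyl group: `[CH2:6]=[CH2:4]`. Everything else stays. So the change sits directly on C4, an atom that gains a bond. What does that do to the barrier? How far has each bond come at the transition state, and where does the charge on the two alkene carbons end up?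

Barrier: the level is ωB97M-V/def2-TZVP//B3LYP-D3(BJ)/def2-SVP in the gas phase, the energies are given in electronic energy and a barrier is counted from the separated molecules, unless something else is named. In the calculation, from the hydrogen member to the methoxymethyl member the barrier in electronic energy above the separated molecules at ωB97M-V/def2-TZVP//B3LYP-D3(BJ)/def2-SVP in the gas phase goes down by 1.9 kcal/mol, from 23.4 kcal/mol to 21.5 kcal/mol.

On to the transition states. Charges are IAO charges and bond orders are Wiberg bond orders in the IAO basis, at B3LYP-D3(BJ)/def2-SVP. The bond to start with is C4-O2, formed at the carbon that carries the change: the share of its change in bond order that C4-O2 has made at the transition state of the methoxymethyl member, 28%, is smaller than that at the transition state of the hydrogen member, 34%. How do the two new carbon-oxygen bonds stand in the hydrogen member? At the transition state of the hydrogen member, C6-O2 and C4-O2 are about equally far along.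

Now the moving hydrogen. In the methoxymethyl case, at the transition state of the methoxymethyl member, O2-H2 is less advanced than C4-O2, and for the partner's side of the same structure, at the transition state of the methoxymethyl member, O2-O9 is further along than O2-H2. The hydrogen case gives the matching pair: C4-O2 is further along than O2-H2 at the transition state of the hydrogen member, and at the transition state of the hydrogen member, O2-O9 is further along than O2-H2.

Across the oxygen atoms and the bonds around them, the two members are about the same in the share of its change in bond order that C6-O2 has made, the share of its change in bond order that H2-O5 has made, the share of its change in bond order that O2-H2 has made, the share of its change in bond order that O2-O9 has made, the charge on O2, the charge on H2, the charge on O9 and the charge on O5, all at the transition state.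

What differs is on the alkene carbons. At the carbon bearing the group, the charge on C4 at the transition state of the hydrogen member, -0.18 e, is more negative than that at the transition state of the methoxymethyl member, -0.04 e. At the other carbon, the charge on C6 at the transition state of the methoxymethyl member, -0.20 e, is more negative than that at the transition state of the hydrogen member, -0.17 e.

Position on the path: the transition state is early in both members.

Where does the step end? The reaction energy in electronic energy between the separate, relaxed molecules of the two sides at ωB97M-V/def2-TZVP//B3LYP-D3(BJ)/def2-SVP in the gas phase for the methoxymethyl member, -51.4 kcal/mol, is lower than that for the hydrogen member, -49.4 kcal/mol.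

Finally the barrier again, for the reader to set beside the pair above: the barrier in electronic energy above the separated molecules at B3LYP-D3(BJ)/def2-SVP in the gas phase for the methoxymethyl member, 10.1 kcal/mol, is lower than that for the hydrogen member, 13.5 kcal/mol.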